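Ring first: at the transition state of `[N-:5]=[N+:3]=[O:2].COc1cccc(C[C:7]#[CH:9])c1>>COc1cccc(C[c:7]2[n:5][n:3][o:2][cH:9]2)c1`, the reacting atoms O2, N3, N5, C7 and C9 form a ring of five atoms. As drawn, from left to right, this step is a 1,3-dipolar cycloaddition of nitrous oxide to an alkyne.

Reading the partners as drawn, for my own later use. In `[N-:5]=[N+:3]=[O:2]` the chain runs O2, N3, N5, with the formal positive charge on N3 and the formal negative charge on N5. In `[CH:9]#[C:7]Cc1cccc(OC)c1` the triple bond joins C7 and C9; C9 carries the hydrogen, and C7 carries the methylene group that links it to the benzene ring. The methoxy group stands meta to that methylene group on the benzene ring and takes part in neither new bond. Two bonds form, O2-C9 and N5-C7: each end of the chain goes to one alkyne carbon. As drawn, O2-N3, N3-N5 and C9-C7 are all still present in `COc1cccc(C[c:7]2[cH:9][o:2][n:3][n:5]2)c1`, where C7 keeps the methylene group and C9 keeps its hydrogen.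

The saddle point and the minima on both sides were optimised at B3LYP-D3(BJ)/def2-SVP in gas phase. Every other level here is a single point on those geometries. What I want to pin down: how high is the barrier at each level, and how far does the number differ from one level to the next? And what does each level give for the reaction energy?

Barriers come first, and unless the sentence names something else, read every energy as electronic energy at B3LYP-D3(BJ)/def2-SVP in the gas phase and every barrier as measured from the separated molecules. The geometry's own level gives a barrier of 23.6 kcal/mol at B3LYP-D3(BJ)/def2-SVP in the gas phase, in electronic energy, above the separated molecules. Changing the basis set alone brings a barrier of 26.5 kcal/mol at B3LYP-D3(BJ)/def2-TZVP//B3LYP-D3(BJ)/def2-SVP in the gas phase, in electronic energy, above the separated molecules. Moving to another functional, with its own basis set, on the same geometries brings a barrier of 27.3 kcal/mol at M06-2X/6-31G(d)//B3LYP-D3(BJ)/def2-SVP in the gas phase, in electronic energy, above the separated molecules. The last level on my list has a barrier of 28.8 kcal/mol at ωB97X-D/6-311+G(d,p)//B3LYP-D3(BJ)/def2-SVP in the gas phase, in electronic energy, above the separated molecules.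

Now the reaction energies, in the same order of levels. The geometry's own level has a -45.4 kcal/mol reaction energy at B3LYP-D3(BJ)/def2-SVP in the gas phase, in electronic energy, between the separate, relaxed molecules of the two sides. Next comes a -39.6 kcal/mol reaction energy at B3LYP-D3(BJ)/def2-TZVP//B3LYP-D3(BJ)/def2-SVP in the gas phase, in electronic energy, between the separate, relaxed molecules of the two sides. The third level gives a -51.5 kcal/mol reaction energy at M06-2X/6-31G(d)//B3LYP-D3(BJ)/def2-SVP in the gas phase, in electronic energy, between the separate, relaxed molecules of the two sides. The fourth closes the series with a -45.0 kcal/mol reaction energy at ωB97X-D/6-311+G(d,p)//B3LYP-D3(BJ)/def2-SVP in the gas phase, in electronic energy, between the separate, relaxed molecules of the two sides.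

Back to the saddle point for the shifts against the geometry's own level, keeping that order. Start with the change of basis set: from B3LYP-D3(BJ)/def2-SVP to B3LYP-D3(BJ)/def2-TZVP//B3LYP-D3(BJ)/def2-SVP the barrier, counted from the separated molecules, rises by 2.9 kcal/mol; both barriers are in electronic energy in the gas phase. Then the second single point: from B3LYP-D3(BJ)/def2-SVP to M06-2X/6-31G(d)//B3LYP-D3(BJ)/def2-SVP the barrier, counted from the separated molecules, rises by 3.7 kcal/mol; both barriers are in electronic energy in the gas phase. And the third: from B3LYP-D3(BJ)/def2-SVP to ωB97X-D/6-311+G(d,p)//B3LYP-D3(BJ)/def2-SVP the barrier, counted from the separated molecules, rises by 5.2 kcal/mol; both barriers are in electronic energy in the gas phase.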